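`COC[NH2+:6][BH3-:5].CCOC[CH:4]=[O:2]`

Two bonds have to form, H6-O2 and H5-C4, and two have to break, H6-N6 and B5-H5, in `COC[NH2+:6][BH3-:5].CCOC[CH:4]=[O:2]>>COC[NH:6][BH2:5].CCOC[CH2:4][OH:2]`. As drawn, from left to right, this step is a transfer of two hydrogens from an amine borane to a carbonyl group.

Take nothing here on trust and read the drawing atom by atom. In `COC[NH2+:6][BH3-:5]`, H6 sits on N6 and H5 sits on B5, and N6 and B5 are bonded to each other. The drawing puts a formal plus charge on N6 and a formal minus charge on B5. N6 also carries a methoxymethyl group and one hydrogen besides H6, and B5 carries two hydrogens besides H5. In `CCOC[CH:4]=[O:2]`, C4 and O2 form the carbonyl group, and C4 carries one hydrogen and an ethoxymethyl group.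

Now the other side of the arrow. In `CCOC[CH2:4][OH:2]`, the former H5 is on C4 and the former H6 is on O2, and C4-O2 drops to a single bond. In `COC[NH:6][BH2:5]`, N6 and B5 stay bonded, with neither H6 nor H5 on them. H6 therefore has to pass from N6 to O2, and H5 from B5 to C4.

A drawing gives two ends; distances and energies have to come from the calculation. For what lies between, the level is B3LYP-D3(BJ)/def2-SVP in the gas phase, the energies are given in electronic energy and a barrier is counted from the complex of the two partners, unless something else is named. Throughout, by bond order is meant the Wiberg bond order in the IAO basis.

How far do H6 and H5 stand from O2 and C4, and how firmly do they sit on N6 and B5? 3% into the stretch of the path in which the bonds change, the electronic energy at B3LYP-D3(BJ)/def2-SVP in the gas phase stands at 5.7 kcal/mol above the complex of the two partners; H6-O2 is 1.78 Å long (bond order 0.07), H5-C4 is 2.08 Å long (0.06), H6-N6 is 1.03 Å long (0.82), B5-H5 is 1.23 Å long (0.90).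

Where does the transition state lie? 47% of the stretch of the path in which the bonds change lies before the transition state.

How high is that saddle point? The climb comes out as a 10.8 kcal/mol barrier at B3LYP-D3(BJ)/def2-SVP in the gas phase, in electronic energy, above the complex of the two partners, next to a 15.2 kcal/mol barrier at ωB97M-V/def2-TZVP//B3LYP-D3(BJ)/def2-SVP in the gas phase, in electronic energy, above the complex of the two partners.

How far have the bonds come there? At the transition state the four forming and breaking bonds stand, on average, at 38% of their change in bond order; under 40% counts as early and over 60% as late, so it is early; the per cent of the stretch measures something else, the place on the way.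

Past that point, what do H6 and H5 have to show on O2, N6, C4 and B5? 50% into the stretch of the path in which the bonds change, the electronic energy at B3LYP-D3(BJ)/def2-SVP in the gas phase stands at 10.7 kcal/mol above the complex of the two partners; H6-O2 is 1.35 Å long (bond order 0.31), H5-C4 is 1.31 Å long (0.51), H6-N6 is 1.17 Å long (0.57), B5-H5 is 1.42 Å long (0.43). The path goes on beyond the point at 50% of that stretch: the energy there is still 33.9 kcal/mol above the minimum at the product end of the path. For the step, the calculation finds a -23.2 kcal/mol reaction energy at B3LYP-D3(BJ)/def2-SVP in the gas phase, in electronic energy, between the minima at the two ends of the path.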